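The structures of the step are `C[C:3](C)([C:4](=[O:5])[O-:8])[C:7](C(F)(F)F)=[O:6]>>C[C:3](C)=[C:7](C(F)(F)F)[O-:6].[C:4](=[O:5])=[O:8]`. On the left, C3 bears two methyl groups and links two carbonyl carbons. One of these is C4, the carbon of the carboxylate group, with O5 and the negatively charged O8. The other is C7, a ketone carbon with O6, and C7 also bears the trifluoromethyl group. The step drawn here, read from left to right, is a loss of carbon dioxide from a beta-keto carboxylate. In the drawing C4-C3 breaks, and C4 departs with O5 and O8 as neutral carbon dioxide. The two methyl groups stay on C3 and the trifluoromethyl group stays on C7. C3-C7 and C4-O8 rise to double bonds, C7-O6 drops to a single bond, and the formal negative charge stands on O6 in the organic product.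

What might be expected from these structures alone? The forecaster reasoned that the trifluoromethyl group on C7 should stabilize the enolate formed, and that the charge arriving on O6 should be well accommodated at the transition state. The forecaster judged that the two methyl groups on C3 should lower the barrier as well. For the reaction energy, the forecaster reasoned that a split into two molecules should be favourable only to a limited degree in electronic terms. It expected the surrounding medium to stabilize the localized carboxylate somewhat better than the delocalized enolate, which would blunt the gain. Still, the fluorinated enolate and free carbon dioxide should sit below the reactant.

Turning to the height of the climb, here the level is ωB97M-V/def2-TZVP//B3LYP-D3(BJ)/ma-def2-SVP (with p functions on hydrogen) in a conductor-like polarizable continuum model of water, energies are told in electronic energy and a barrier is measured from the reactant at its lowest located minimum, save where something else is named; the geometries were optimised in that medium too. The calculation assigns the step a 19.2 kcal/mol barrier at ωB97M-V/def2-TZVP//B3LYP-D3(BJ)/ma-def2-SVP (with p functions on hydrogen) in a conductor-like polarizable continuum model of water, in electronic energy, above the reactant at its lowest located minimum. The blind forecast of 18.0 kcal/mol for the barrier in electronic energy above the reactant at its lowest located minimum at ωB97M-V/def2-TZVP//B3LYP-D3(BJ)/ma-def2-SVP (with p functions on hydrogen) in a conductor-like polarizable continuum model of water was 1.2 kcal/mol too low, which counts as a hit.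

The same saddle point can be quoted in other kinds of energy. The vibrational correction comes first, and with it the step has a 17.0 kcal/mol barrier at ωB97M-V/def2-TZVP//B3LYP-D3(BJ)/ma-def2-SVP (with p functions on hydrogen) in a conductor-like polarizable continuum model of water, in electronic energy with zero-point energy, above the reactant at its lowest located minimum. The enthalpy of activation is the heat content of the saddle point minus that of the reactant, where heat content adds zero-point and thermal energy to the electronic energy. For this step that quantity comes to a 17.4 kcal/mol barrier at ωB97M-V/def2-TZVP//B3LYP-D3(BJ)/ma-def2-SVP (with p functions on hydrogen) in a conductor-like polarizable continuum model of water, in enthalpy, above the reactant at its lowest located minimum. Free energy is the next kind, and here the calculation has a 16.1 kcal/mol barrier at ωB97M-V/def2-TZVP//B3LYP-D3(BJ)/ma-def2-SVP (with p functions on hydrogen) in a conductor-like polarizable continuum model of water, in free energy (harmonic, 1 atm), above the reactant at its lowest located minimum. Grimme's treatment of the low modes yields a 16.4 kcal/mol barrier at ωB97M-V/def2-TZVP//B3LYP-D3(BJ)/ma-def2-SVP (with p functions on hydrogen) in a conductor-like polarizable continuum model of water, in free energy (low modes after Grimme, 1 atm), above the reactant at its lowest located minimum. Passing to the other standard state gives a 16.1 kcal/mol barrier at ωB97M-V/def2-TZVP//B3LYP-D3(BJ)/ma-def2-SVP (with p functions on hydrogen) in a conductor-like polarizable continuum model of water, in free energy (harmonic, 1 M), above the reactant at its lowest located minimum. That standard state with the Grimme treatment gives a 16.4 kcal/mol barrier at ωB97M-V/def2-TZVP//B3LYP-D3(BJ)/ma-def2-SVP (with p functions on hydrogen) in a conductor-like polarizable continuum model of water, in free energy (low modes after Grimme, 1 M), above the reactant at its lowest located minimum.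

Where does the step lead? The path ends with a reaction energy of 14.9 kcal/mol at ωB97M-V/def2-TZVP//B3LYP-D3(BJ)/ma-def2-SVP (with p functions on hydrogen) in a conductor-like polarizable continuum model of water, in electronic energy, between the minima at the two ends of the path. A second value is a reaction energy of 13.2 kcal/mol at B3LYP-D3(BJ)/ma-def2-SVP (with p functions on hydrogen) in a conductor-like polarizable continuum model of water, in electronic energy, between the minima at the two ends of the path. A third value is a reaction energy of 18.4 kcal/mol at ωB97M-V/def2-TZVP//B3LYP-D3(BJ)/ma-def2-SVP (with p functions on hydrogen) in a conductor-like polarizable continuum model of water, in electronic energy, between the separate, relaxed molecules of the two sides. The blind forecast of -6.0 kcal/mol for the reaction energy in electronic energy between the separate, relaxed molecules of the two sides at ωB97M-V/def2-TZVP//B3LYP-D3(BJ)/ma-def2-SVP (with p functions on hydrogen) in a conductor-like polarizable continuum model of water was 24.4 kcal/mol too low.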